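`C[C@@H:5]1[CH:4]=[C:8](c2cccc([N+](=O)[O-])c2)[CH2:9][S:3]1(=O)=O`

A methyl group sits on C5, a meta-nitrophenyl group on C8 and two oxygens on S3, while C9 is an unsubstituted methylene carbon and C4 bears a single hydrogen, in the step `C[C@@H:5]1[CH:4]=[C:8](c2cccc([N+](=O)[O-])c2)[CH2:9][S:3]1(=O)=O>>C/[CH:5]=[CH:4]/[C:8](c1cccc([N+](=O)[O-])c1)=[CH2:9].O=[S:3]=O`. As drawn, from left to right, this step is a cheletropic loss of sulfur dioxide from a 3-sulfolene to a diene. The reactant is a five-membered cyclic sulfone: S3 closes the ring through its bonds to C5 and C9, and the carbon chain between them runs C5, C4, C8, C9, with a double bond between C4 and C8. C5 is the one stereocentre of the molecule. The product side holds two separate molecules. One is an open-chain diene whose four-carbon backbone is C5, C4, C8, C9. The other is sulfur dioxide, in which S3 has no bond to carbon. Two bonds break, C5-S3 and C9-S3, and no new bond joins atoms that were apart in the reactant. C5-C4 rises to a double bond, C8-C9 rises to a double bond, and C4-C8 drops to a single bond. In the diene C5 is an alkene carbon and no longer a stereocentre, and the C5-C4 double bond is drawn with E geometry, the methyl group trans to C8. A single level serves throughout, B3LYP-D3(BJ)/def2-SVP in the gas phase, for geometries and harmonic frequencies too; a reaction energy here is the product side's energy less the reactant side's, taken between the separate, relaxed molecules of the two sides; the class is one in which one molecule becomes two; each species counts as an ideal gas at 1 atm, 298.15 K. For this step the calculation gives a reaction energy of 9.3 kcal/mol in electronic energy and of -7.1 kcal/mol in free energy: its correction is -16.4 kcal/mol. The entropy term alone comes to -13.7 kcal/mol: two molecules move and turn freely where one did, and what was vibration is now free motion; beside the entropy term stands -2.7 kcal/mol of zero-point energy and thermal enthalpy. Across all classes, over 8,144 computed steps in which one molecule becomes two (none larger than 24 non-hydrogen atoms), the median of the corrections is -15.1 kcal/mol and four in five fall between -17.1 kcal/mol and -13.3 kcal/mol; for a step whose class is not counted, that gives: electronic reaction energy less 15.1 kcal/mol, margin 2.0 kcal/mol. That margin comes from the steps counted, most of which lose a small molecule, and does not hold for every class: many steps that split a molecule take off about 18 kcal/mol. Among 493 counted steps of this class the median correction is -16.5 kcal/mol; -17.4 kcal/mol to -15.9 kcal/mol holds four in five; this step's own correction lies inside that range. Knowing the class sharpens the estimate: take 16.5 kcal/mol off the electronic reaction energy of a further step to reach the one in free energy, margin 0.9 kcal/mol (how far that range reaches from its median); both margins are on the correction between the two kinds of energy, neither on the level's own error. On this step, by the count of molecules alone, 9.3 kcal/mol less 15.1 kcal/mol gives -5.8 kcal/mol, 1.3 kcal/mol from the computed -7.1 kcal/mol: inside the count's margin of 2.0 kcal/mol. The class's rule on this step: 9.3 kcal/mol less 16.5 kcal/mol gives -7.2 kcal/mol, 0.1 kcal/mol from the computed -7.1 kcal/mol, inside the class's margin of 0.9 kcal/mol; on this step the class's rule is the closer of the two. B3LYP-D3(BJ)/def2-SVP puts this step's electronic reaction energy too low: on the same geometries ωB97M-V/def2-TZVP gives +17.2 kcal/mol.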